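`C[N:2]=[N+:6]=[N-:7].COC(=O)C[C:9]#[CH:4]`

The bonds we have to make are N2-C9 and N7-C4, in `C[N:2]=[N+:6]=[N-:7].COC(=O)C[C:9]#[CH:4]>>COC(=O)C[c:9]1[n:2](C)[n:6][n:7][cH:4]1`, and as drawn no bond breaks. As drawn, from left to right, this step is a 1,3-dipolar cycloaddition of an azide to an alkyne.

Let us read the board. N2 carries the methyl group, N6 stands in the middle of the azide chain and N7 is its end. In the alkyne, C4 is the terminal carbon with its hydrogen, and C9 carries the methylene group attached to the ester group. So N2 joins the substituted carbon and N7 joins the terminal one, and the drawn product has a five-membered ring of N2, N6, N7, C4 and C9.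

We take the saddle point, with its reacting atoms in a ring of five atoms, and the minima on both sides as optimised at B3LYP-D3(BJ)/def2-SVP. Every other level here is a single point on those geometries. What does each change of level do to the barrier? How high is the barrier at each level? And what becomes of the reaction energy?

Here the level is B3LYP-D3(BJ)/def2-SVP in the gas phase, energies are told in electronic energy and a barrier is measured from the separated molecules, save where something else is named. We take the shifts ahead of the barriers themselves. We begin with the same functional on a second basis set: with B3LYP-D3(BJ)/def2-SVP as the reference, B3LYP-D3(BJ)/def2-TZVP//B3LYP-D3(BJ)/def2-SVP gives a barrier, counted from the separated molecules, that is 4.5 kcal/mol higher, in electronic energy in the gas phase. Now we write a second functional on the original basis set: from B3LYP-D3(BJ)/def2-SVP to PBE0-D3(BJ)/def2-SVP//B3LYP-D3(BJ)/def2-SVP the barrier, counted from the separated molecules, moves by 0.0 kcal/mol: the two values count as about the same; both barriers are in electronic energy in the gas phase. We keep that second functional and take the second basis set: with B3LYP-D3(BJ)/def2-SVP as the reference, PBE0-D3(BJ)/def2-TZVP//B3LYP-D3(BJ)/def2-SVP gives a barrier, counted from the separated molecules, that is 3.8 kcal/mol higher, in electronic energy in the gas phase. A third functional goes on the original basis set: with B3LYP-D3(BJ)/def2-SVP as the reference, ωB97X-D/def2-SVP//B3LYP-D3(BJ)/def2-SVP gives a barrier, counted from the separated molecules, that is 4.2 kcal/mol higher, in electronic energy in the gas phase. Last comes a fourth functional with a basis set of its own: with B3LYP-D3(BJ)/def2-SVP as the reference, M06-2X/6-311+G(d,p)//B3LYP-D3(BJ)/def2-SVP gives a barrier, counted from the separated molecules, that is 6.3 kcal/mol higher, in electronic energy in the gas phase.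

Now the barriers, in the same order. The calculation gives a barrier of 11.3 kcal/mol in electronic energy above the separated molecules at B3LYP-D3(BJ)/def2-SVP in the gas phase. Beside it we write a barrier of 15.8 kcal/mol in electronic energy above the separated molecules at B3LYP-D3(BJ)/def2-TZVP//B3LYP-D3(BJ)/def2-SVP in the gas phase. The next two entries on the board are a barrier of 11.3 kcal/mol in electronic energy above the separated molecules at PBE0-D3(BJ)/def2-SVP//B3LYP-D3(BJ)/def2-SVP in the gas phase and a barrier of 15.1 kcal/mol in electronic energy above the separated molecules at PBE0-D3(BJ)/def2-TZVP//B3LYP-D3(BJ)/def2-SVP in the gas phase. Then comes a barrier of 15.5 kcal/mol in electronic energy above the separated molecules at ωB97X-D/def2-SVP//B3LYP-D3(BJ)/def2-SVP in the gas phase. The closing entry is a barrier of 17.6 kcal/mol in electronic energy above the separated molecules at M06-2X/6-311+G(d,p)//B3LYP-D3(BJ)/def2-SVP in the gas phase.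

Now the reaction energies, again in that order. For the whole step we write down a -78.0 kcal/mol reaction energy in electronic energy between the separate, relaxed molecules of the two sides at B3LYP-D3(BJ)/def2-SVP in the gas phase and a -69.5 kcal/mol reaction energy in electronic energy between the separate, relaxed molecules of the two sides at B3LYP-D3(BJ)/def2-TZVP//B3LYP-D3(BJ)/def2-SVP in the gas phase. The next two computed entries are a -87.3 kcal/mol reaction energy in electronic energy between the separate, relaxed molecules of the two sides at PBE0-D3(BJ)/def2-SVP//B3LYP-D3(BJ)/def2-SVP in the gas phase and a -80.4 kcal/mol reaction energy in electronic energy between the separate, relaxed molecules of the two sides at PBE0-D3(BJ)/def2-TZVP//B3LYP-D3(BJ)/def2-SVP in the gas phase. The closing pair is a -84.7 kcal/mol reaction energy in electronic energy between the separate, relaxed molecules of the two sides at ωB97X-D/def2-SVP//B3LYP-D3(BJ)/def2-SVP in the gas phase and a -77.0 kcal/mol reaction energy in electronic energy between the separate, relaxed molecules of the two sides at M06-2X/6-311+G(d,p)//B3LYP-D3(BJ)/def2-SVP in the gas phase.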